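I start from the bonds that change in `Fc1ccccc1[C@@H:2]1[CH:3]=[C:6](C(F)(F)F)[O:1]1>>Fc1ccccc1/[CH:2]=[CH:3]/[C:6](C(F)(F)F)=[O:1]`. O1-C2 has to break. C3-C2 rises to a double bond. C6-C3 drops to a single bond. O1-C6 rises to a double bond.

Now the structures at each end. The reactant is `Fc1ccccc1[C@@H:2]1[CH:3]=[C:6](C(F)(F)F)[O:1]1`, and I find a four-membered ring in it: O1, C2, C3 and C6. C2 carries the fluorinated benzene ring and one hydrogen. C3 carries one hydrogen. C6 carries the trifluoromethyl group. The product is `[O:1]=[C:6](/[CH:3]=[CH:2]/c1ccccc1F)C(F)(F)F`, an open chain. O1 is now a carbonyl oxygen on C6. C2 and C3 each keep their hydrogen, so no hydrogen moves anywhere in this step.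

The step drawn here, read from left to right, is a four-electron ring opening of a 2H-oxete.

I have the bonds. I need heights now. How high is the saddle point above the reactant? How much does that number depend on the level? What does the whole step release at each level? I fix the ground rules before I answer. The saddle point and the minima on both sides were optimised at B3LYP-D3(BJ)/def2-SVP, and every other level is a single point on those structures. The level is B3LYP-D3(BJ)/def2-SVP in the gas phase, the energies are given in electronic energy and a barrier is counted from the reactant at its lowest located minimum, unless something else is named.

At the level of the optimisation itself, I write down a barrier that comes to 15.6 kcal/mol in electronic energy above the reactant at its lowest located minimum at B3LYP-D3(BJ)/def2-SVP in the gas phase. That is my reference. The first single point brings a barrier that comes to 14.5 kcal/mol in electronic energy above the reactant at its lowest located minimum at B3LYP/6-31G(d)//B3LYP-D3(BJ)/def2-SVP in the gas phase. The second single point brings a barrier that comes to 22.1 kcal/mol in electronic energy above the reactant at its lowest located minimum at M06-2X/def2-TZVP//B3LYP-D3(BJ)/def2-SVP in the gas phase. The third brings a barrier that comes to 21.5 kcal/mol in electronic energy above the reactant at its lowest located minimum at ωB97X-D/def2-SVP//B3LYP-D3(BJ)/def2-SVP in the gas phase.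

Now the other end of the path, taken in the same order. I begin again at the level of the optimisation, with a reaction energy that comes to -33.1 kcal/mol in electronic energy between the reactant and the product, each at its lowest located minimum at B3LYP-D3(BJ)/def2-SVP in the gas phase. Next I note a reaction energy that comes to -33.3 kcal/mol in electronic energy between the reactant and the product, each at its lowest located minimum at B3LYP/6-31G(d)//B3LYP-D3(BJ)/def2-SVP in the gas phase. Then comes a reaction energy that comes to -27.8 kcal/mol in electronic energy between the reactant and the product, each at its lowest located minimum at M06-2X/def2-TZVP//B3LYP-D3(BJ)/def2-SVP in the gas phase. Last I note a reaction energy that comes to -27.7 kcal/mol in electronic energy between the reactant and the product, each at its lowest located minimum at ωB97X-D/def2-SVP//B3LYP-D3(BJ)/def2-SVP in the gas phase.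

Back to the saddle point. I set each single point beside my reference, one at a time, and I keep the order. I take the first one: from B3LYP-D3(BJ)/def2-SVP to B3LYP/6-31G(d)//B3LYP-D3(BJ)/def2-SVP the barrier, counted from the reactant at its lowest located minimum, falls by 1.1 kcal/mol; both barriers are in electronic energy in the gas phase. Now the second: from B3LYP-D3(BJ)/def2-SVP to M06-2X/def2-TZVP//B3LYP-D3(BJ)/def2-SVP the barrier, counted from the reactant at its lowest located minimum, rises by 6.5 kcal/mol; both barriers are in electronic energy in the gas phase. And the third: from B3LYP-D3(BJ)/def2-SVP to ωB97X-D/def2-SVP//B3LYP-D3(BJ)/def2-SVP the barrier, counted from the reactant at its lowest located minimum, rises by 5.9 kcal/mol; both barriers are in electronic energy in the gas phase.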